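`N#C[CH2:6][C:2](=O)[N:3]=[N+:5]=[N-:8]>>N#C[CH2:6][N:3]=[C:2]=O.[N:5]#[N:8]`

`C[CH2:6][C:2](=O)[N:3]=[N+:5]=[N-:8]>>C[CH2:6][N:3]=[C:2]=O.[N:5]#[N:8]`

Read from left to right, both reactions drawn here are of one class: each is a Curtius rearrangement.

In both the cyanomethyl member and the ethyl member, the reactant is an acyl azide: the carbonyl carbon C2 carries an oxygen, the azide chain through N3, N5 and N8, and the methylene carbon C6. The same bonds change in each reaction. C6-N3 forms, while C6-C2 and N3-N5 break. C2-N3 rises to a double bond, and N5-N8 rises to a triple bond. The group on C2 is the one difference between the reactions. In the cyanomethyl member, C6 bears a cyano group; in the ethyl member, C6 bears a methyl group. Each of these two substituents therefore stands on an atom that gains one bond and loses another. Each reaction gives dinitrogen from N5 and N8, along with an isocyanate in which N3 links C6 to C2: cyanomethyl isocyanate from the cyanomethyl member, ethyl isocyanate from the ethyl member.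

Electronic energy and the level B3LYP-D3(BJ)/def2-SVP apply to every barrier here; the two barriers have the same kind of zero: the reactant at its lowest located minimum; the geometries come from the gas phase for both media; gaps of 1.0 kcal/mol or less are left uncalled. In the gas phase, the cyanomethyl member has a barrier of 37.4 kcal/mol and the ethyl member one of 36.4 kcal/mol: 1.0 kcal/mol apart, and so too close to call. The barriers in a conductor-like polarizable continuum model of toluene are 37.5 kcal/mol for the cyanomethyl member and 35.7 kcal/mol for the ethyl member: the ethyl member has the lower barrier, by 1.8 kcal/mol. Between the gas phase and the conductor-like model of toluene the two barriers move by +0.1 kcal/mol (the cyanomethyl member) and -0.7 kcal/mol (the ethyl member); taken as the ethyl member's barrier less the cyanomethyl member's, the gap is -1.0 kcal/mol in the gas phase and -1.8 kcal/mol in the conductor-like model of toluene, a move of 0.8 kcal/mol. Among 238 counted pairs that 183 reactions of the class form, 0.8 kcal/mol is the median size of a barrier's move and 0.1 kcal/mol that of a gap's; eight of ten gaps move by 0.3 kcal/mol or less; of the 100 pairs whose gap is called in the gas phase, the order in the conductor-like model of toluene is the same in 91, the reverse in none and too close to call in 9; this pair is among those counted. With a further pair of the class in view, the gap in the gas phase carries over to the conductor-like model of toluene as it is, within 0.3 kcal/mol in eight cases of ten; a single barrier is another matter: its median move, 0.8 kcal/mol, is at least twice the gap's, 0.1 kcal/mol; none of these numbers says how accurate the continuum model is. With 0.8 kcal/mol, the move of this pair's gap lies beyond the allowance of 0.3 kcal/mol; and an order that cannot be called in the gas phase is called in the conductor-like model of toluene: the lower barrier is the ethyl member's.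

How often such an estimate holds was counted on some computed cases of the class; for further cases it may hold less often.

With the geometries unchanged, a better level, ωB97M-V/def2-TZVP, gives gas-phase barriers of 28.8 kcal/mol for the cyanomethyl member and 27.8 kcal/mol for the ethyl member.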